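The bonds to make and break, as labelled in `c1ccc(O[C@H:1]2[CH:7]=[CH:6][O:2]2)cc1>>c1ccc(O/[CH:1]=[CH:7]/[CH:6]=[O:2])cc1`: O2-C1 breaks, and no pair of atoms that is unbonded on the left is bonded on the right. As drawn, from left to right, this step is a four-electron ring opening of a 2H-oxete. The left-hand molecule is a four-membered ring of C1, C7, C6 and O2, with a double bond between C6 and C7 and with O2 as the ring oxygen. C1 is the saturated ring carbon. It carries a phenoxy group and one hydrogen, and it is a stereocentre as drawn. The right-hand molecule is an open chain of the same atoms in the order C1, C7, C6, O2: an aldehyde at one end and a phenyl enol ether at the other, with the same formula as the ring compound. With O2-C1 gone, O2 is bonded to C6 alone, and O2-C6 rises to a double bond, the carbonyl of the aldehyde. C6-C7 drops to a single bond. C7-C1 rises to a double bond, and C1 on the right is an alkene carbon and a stereocentre no more. This new alkene is drawn trans, with the phenoxy group on C1 and the aldehyde carbon C6 on C7 across from each other. The geometries, the harmonic frequencies and the energies all come from one level, B3LYP-D3(BJ)/def2-SVP in the gas phase; each reaction energy is the difference between the reactant and the product, each at its lowest located minimum: what the product side has, less what the reactant side has; in this class one molecule becomes another; free energies are for ideal gases at 298.15 K, each species at 1 atm. This step's reaction energy: -29.8 kcal/mol in electronic energy, -31.2 kcal/mol in free energy; the correction is -1.4 kcal/mol. The number of molecules stays the same, so translation and nearly all rotation carry over: the entropy term alone comes to -1.4 kcal/mol. Leaving the class aside and counting all 14,077 computed steps in which one molecule becomes another, none larger than 26 non-hydrogen atoms, the correction has a median of 0.0 kcal/mol, and four in five lie between -1.7 kcal/mol and +2.8 kcal/mol; where no class is known, nothing is added to the electronic reaction energy; keep a margin of 2.8 kcal/mol. Counting this class alone, 319 steps give a median correction of -1.3 kcal/mol, four in five between -2.0 kcal/mol and -0.7 kcal/mol; this step's own correction lies inside that range. The reaction energy in free energy of a further step of this class is estimated by its electronic reaction energy less 1.3 kcal/mol, the margin being 0.7 kcal/mol (how far that range reaches from its median); neither margin says how accurate a reaction energy is at this level: each measures the spread of the correction. This step by the coarser rule: -29.8 kcal/mol unchanged, against -31.2 kcal/mol from the calculation, a gap of 1.4 kcal/mol, inside that rule's margin of 2.8 kcal/mol. Worked with the class's median, -29.8 kcal/mol less 1.3 kcal/mol comes to -31.1 kcal/mol, 0.1 kcal/mol from the computed -31.2 kcal/mol, inside the class's margin of 0.7 kcal/mol; the nearer estimate is the class's.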